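Start with the drawing, `C/[CH:9]=[S+:5]/[O-:8].N#CC[C:6]1=[CH:7]CCCC1>>C[C@@H:9]1[S:5][O:8][C@@H:7]2CCCC[C@:6]12CC#N`, and read off which groups sit on the reacting atoms. C9 carries a methyl group and one hydrogen, and it is double-bonded to the positively charged S5, which carries the negatively charged O8. On the other partner, C6 carries the cyanomethyl group and belongs to a six-membered ring. C7, its neighbour in that ring, carries one hydrogen.

As drawn, from left to right, this step is a 1,3-dipolar cycloaddition of a sulfine (a thiocarbonyl oxide) to an alkene. The ring that holds the reacting double bond sits under the dipole's middle atom, and the group on that ring's reacting carbon points away from that atom.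

Which bonds must change? C9-C6 forms and O8-C7 forms, while C6-C7 drops to a single bond and C9-S5 drops to a single bond. The drawn product holds a new five-membered ring, fused to the six-membered one.

How high should the climb be? The forecaster reasoned that sulfines were fairly reactive dipoles. It thought the cyanomethyl group would draw electron density weakly from C6 and favour attack by C9. The forecaster expected the methyl on C9 and the groups on C6 to cost energy at the forming bond, and it judged that this cost would offset the electronic gain.

And the overall energy change? The forecaster reasoned that two sigma bonds would replace the carbon-carbon pi bond and the carbon-sulfur pi character, so the step should run clearly downhill. It expected the quaternary carbon at C6 to eat into that gain.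

Now turn to the saddle point. For all that comes next, the level is ωB97M-V/def2-TZVP//B3LYP-D3(BJ)/def2-SVP in the gas phase and the energies are given in electronic energy, unless something else is named; a barrier is counted from the separated molecules. The calculation gives a barrier of 22.9 kcal/mol in electronic energy above the separated molecules at ωB97M-V/def2-TZVP//B3LYP-D3(BJ)/def2-SVP in the gas phase. The blind forecast of 22.0 kcal/mol for the barrier in electronic energy above the separated molecules at ωB97M-V/def2-TZVP//B3LYP-D3(BJ)/def2-SVP in the gas phase came out 0.9 kcal/mol too low, which counts as a hit.

What happens when you leave the bare electronic energy? Zero-point energy is the vibrational energy that a molecule keeps even at absolute zero. Counting it, you reach a barrier of 24.3 kcal/mol in electronic energy with zero-point energy above the separated molecules at ωB97M-V/def2-TZVP//B3LYP-D3(BJ)/def2-SVP in the gas phase.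

Next comes enthalpy: going from electronic energy to enthalpy at B3LYP-D3(BJ)/def2-SVP in the gas phase moves the barrier, counted from the separated molecules, by 0.8 kcal/mol, which counts as about the same. On that scale the saddle point stands at a barrier of 23.7 kcal/mol in enthalpy above the separated molecules at ωB97M-V/def2-TZVP//B3LYP-D3(BJ)/def2-SVP in the gas phase.

What about free energy? Going from electronic energy to free energy (harmonic, 1 atm) at B3LYP-D3(BJ)/def2-SVP in the gas phase raises the barrier, counted from the separated molecules, by 14.6 kcal/mol. That leaves you with a barrier of 37.5 kcal/mol in free energy (harmonic, 1 atm) above the separated molecules at ωB97M-V/def2-TZVP//B3LYP-D3(BJ)/def2-SVP in the gas phase. Treat the low modes after Grimme and you arrive at a barrier of 38.1 kcal/mol in free energy (low modes after Grimme, 1 atm) above the separated molecules at ωB97M-V/def2-TZVP//B3LYP-D3(BJ)/def2-SVP in the gas phase.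

Now change the standard state. The harmonic treatment then gives a barrier of 35.6 kcal/mol in free energy (harmonic, 1 M) above the separated molecules at ωB97M-V/def2-TZVP//B3LYP-D3(BJ)/def2-SVP in the gas phase. With the low modes after Grimme, you end at a barrier of 36.2 kcal/mol in free energy (low modes after Grimme, 1 M) above the separated molecules at ωB97M-V/def2-TZVP//B3LYP-D3(BJ)/def2-SVP in the gas phase.

Where does the step lead? The path has a reaction energy in electronic energy between the minima at the two ends of the path at B3LYP-D3(BJ)/def2-SVP in the gas phase that comes to -33.8 kcal/mol. It also carries a reaction energy in electronic energy between the minima at the two ends of the path at ωB97M-V/def2-TZVP//B3LYP-D3(BJ)/def2-SVP in the gas phase that comes to -28.6 kcal/mol. The separated molecules have a reaction energy in electronic energy between the separate, relaxed molecules of the two sides at ωB97M-V/def2-TZVP//B3LYP-D3(BJ)/def2-SVP in the gas phase that comes to -35.5 kcal/mol. The blind forecast of -24.0 kcal/mol for the reaction energy in electronic energy between the separate, relaxed molecules of the two sides at ωB97M-V/def2-TZVP//B3LYP-D3(BJ)/def2-SVP in the gas phase came out 11.5 kcal/mol too high.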